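What changes at the reacting atoms in `C[C@H]1C[CH2:9][O:1]1>>C[C@H]1C[C-:9]=[O+:1]1.[H][H]`, and what margin belongs on the barrier of a further step of its class? The bond H9a-H9b has to be made, and the bonds C9-H9a and C9-H9b have to be broken. The class of this step gathers steps that start from one molecule, drawn from two public data sets and recomputed at one level, in each of which, as here, a hydrogen-hydrogen bond forms, two carbon-hydrogen bonds break and a carbon-oxygen single bond becomes a double bond. In the steps of one class the same bonds change and the same ones share an atom; the members have at most 8 non-hydrogen atoms. The reactant is an oxetane: a saturated four-membered ring of one oxygen and three carbons, with one methyl group as its only substituent. No atom in it carries a formal charge. C9 is a ring methylene carbon: it carries H9b and H9a, and its two heavy neighbours are O1 and the unlabelled ring methylene carbon. O1 is the ring oxygen, with C9 on one side and, on the other, the stereogenic ring carbon, which bears the methyl group and one hydrogen. At the saddle point three of the four named atoms form a ring, and the other labelled atom lies outside it. H9a and H9b end up bonded only to each other, as dihydrogen, the second product. In the other product C9 carries no hydrogen and a formal negative charge, O1 carries a formal positive charge, and C9-O1 rises to a double bond. In this class one molecule passes through the saddle point; level, geometries and harmonic frequencies: B3LYP-D3(BJ)/def2-SVP; an ideal gas, 298.15 K, 1 atm; barriers count from the minimum at the reactant end of the path. A free energy of activation holds more than the electronic barrier: the changes in zero-point energy and thermal enthalpy, and the entropy change times minus the temperature. This step's barrier goes from 86.6 kcal/mol in electronic energy to 80.3 kcal/mol in free energy: by -6.3 kcal/mol. Four in five of 64 counted steps of the class show a correction from -7.2 kcal/mol to -6.1 kcal/mol, median -6.5 kcal/mol; this step's correction lies inside that range. Taking 6.5 kcal/mol off the electronic barrier of each of these steps gave the one in free energy to within 0.7 kcal/mol in at least four cases in five: the margin to keep. On this step the rule predicts 80.1 kcal/mol, the calculation finds 80.3 kcal/mol, 0.2 kcal/mol away, inside the margin.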